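I look at the drawn structures before anything else. The ylide is `C/[N+:8]([CH2-:7])=[CH:9]/[C:1](C)=O`. C9 carries the acetyl group, whose carbonyl carbon is C1. C7 is a bare methylene end. N8 stands between those two carbons and carries a methyl group. The alkyne is `c1coc(C[C:2]#[CH:6])n1`. C2 carries a methylene group tied to an oxazole ring. C6 is the terminal carbon, with a hydrogen on it. So each partner brings one substituted reacting carbon and one unsubstituted reacting carbon.

Two bonds must form, and I see two ways to pair the ends. I write one of them down: `C/[N+:8]([CH2-:7])=[CH:9]/[C:1](C)=O.c1coc(C[C:2]#[CH:6])n1>>C[N:8]1[CH2:7][C:2](Cc2ncco2)=[CH:6][C@@H:9]1[C:1](C)=O`. On the substituted carbon at unsubstituted carbon path, C9-C6 forms and C7-C2 forms, which gives `CC(=O)[C@H]1C=C(Cc2ncco2)CN1C`. I write the other down too: `C/[N+:8]([CH2-:7])=[CH:9]/[C:1](C)=O.c1coc(C[C:2]#[CH:6])n1>>C[N:8]1[CH2:7][CH:6]=[C:2](Cc2ncco2)[C@@H:9]1[C:1](C)=O`. On the substituted carbon at substituted carbon path, C9-C2 forms and C7-C6 forms, which gives `C[C:1](=O)[C@H:9]1[C:2](Cc2ncco2)=[CH:6][CH2:7][N:8]1C`. Both products have a five-membered ring with a double bond between C2 and C6. The product of this second pairing has C2 bonded to C9, so its two substituents stand on neighbouring ring carbons.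

Before any number, what would one expect from these structures? The forecaster reasoned that the acetyl group would drain electron density from C9. It reasoned that C7 would be the nucleophilic end. It thought that C6 would be the better acceptor on the alkyne. The forecaster reasoned that pairing C7 with C6 would put the large orbital coefficients together. It judged that the contact between the acetyl group and the side chain would cost relatively little on that path. It thought that the other pairing would misalign the coefficients. The forecaster expected that the electronic bias would be weak. The forecaster expected that the substituted carbon at substituted carbon path would have the lower barrier, with a real gap to the other path.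

The level is ωB97M-V/def2-TZVP//B3LYP-D3(BJ)/def2-SVP in the gas phase, the energies are given in electronic energy and a barrier is counted from the separated molecules, unless something else is named. On the order of the two barriers, the blind forecast that the substituted carbon at substituted carbon path would have the lower barrier holds: the barrier in electronic energy above the separated molecules at ωB97M-V/def2-TZVP//B3LYP-D3(BJ)/def2-SVP in the gas phase on the substituted carbon at unsubstituted carbon path, 4.6 kcal/mol, is higher than that on the substituted carbon at substituted carbon path, 3.1 kcal/mol. The blind forecast of 1.5 kcal/mol for the gap by which the substituted carbon at substituted carbon path would lie below the other, both barriers taken in electronic energy above the separated molecules at ωB97M-V/def2-TZVP//B3LYP-D3(BJ)/def2-SVP in the gas phase, came out exactly right, which counts as a hit.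

Next I go to the forming bonds at each transition state. The bond orders are of Wiberg's kind, in the IAO basis, at B3LYP-D3(BJ)/def2-SVP. I take the substituted carbon at unsubstituted carbon path now. C9-C6 has covered 20% of the way to its product bond order at the transition state of the substituted carbon at unsubstituted carbon path, and C7-C2 has covered 28% of the way to its product bond order. Then I turn to the substituted carbon at substituted carbon path. C9-C2 has covered 18% of the way to its product bond order at the transition state of the substituted carbon at substituted carbon path, and C7-C6 has covered 28% of the way to its product bond order.

Where do the saddle points stand along their paths? The transition state is early in both paths. And how do the two compare in bond change? The two paths are about the same in the mean share of their change in bond order that the two forming bonds have made and the synchronicity, all at the transition state.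

Now I commit to the comparison of the two paths. The substituted carbon at substituted carbon path is favoured over the substituted carbon at unsubstituted carbon path, of the paths computed; the barrier in electronic energy above the separated molecules at ωB97M-V/def2-TZVP//B3LYP-D3(BJ)/def2-SVP in the gas phase of the substituted carbon at substituted carbon path lies 1.5 kcal/mol below that of the substituted carbon at unsubstituted carbon path.

The product side comes next. The reaction energy in electronic energy between the separate, relaxed molecules of the two sides at ωB97M-V/def2-TZVP//B3LYP-D3(BJ)/def2-SVP in the gas phase on the substituted carbon at unsubstituted carbon path, -73.2 kcal/mol, and that on the substituted carbon at substituted carbon path, -73.8 kcal/mol, are about the same.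

One comparison remains. The barrier in electronic energy above the separated molecules at B3LYP-D3(BJ)/def2-SVP in the gas phase on the substituted carbon at unsubstituted carbon path, 0.7 kcal/mol, is higher than that on the substituted carbon at substituted carbon path, -1.5 kcal/mol.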